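On seeing the structures, the forecaster pictured a four-centre fragmentation in which the methoxy oxygen would exchange one carbon partner for another. The reactant is `[H]/N=C(/NCO)OC`, written with labels as `[H]/N=[C:2](\[O:4]C)[NH:8][CH2:7]O`. In it C2 carries an imine nitrogen, the methoxy oxygen O4 and the amine nitrogen N8, and N8 is bonded to the methylene carbon C7, which bears a hydroxy group. The products are `C[O:4][CH2:7]O` and `N=[C:2]=[NH:8]`. Setting the two sides next to each other, C7-O4 forms, C7-N8 breaks and C2-O4 breaks, and the four atoms O4, C2, N8 and C7 make up a ring of four at the saddle point.

The forecaster reasoned that a transfer of an oxygen atom within so small a ring should be costly, since the oxygen would have to bond to two carbons at once with poor overlap. It thought that the substituents would soften this cost. The forecaster argued that C7 would take on oxocarbenium character as its bond to nitrogen lengthened, and that the hydroxy lone pair would stabilise it. The forecaster pictured C7 as an electrophile that the departing methoxy oxygen could attack. Loss of O4 from C2 was expected to be helped by the two nitrogens, which were thought to push electron density into the cumulated framework of the product. The forecaster judged that the bonds given up would be partly paid back by the new carbon-oxygen bond and by a second carbon-nitrogen pi bond. From this the forecaster concluded that the barrier should be that of a demanding but feasible four-centre fragmentation with polar assistance. It expected C2-O4 and C7-O4 both to be stretched contacts of like length at the saddle point. The forecaster assumed that bond making and bond breaking would be about equally advanced, so the transition state was expected to be central.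

Now the geometry of the saddle point itself. The calculation gives 2.21 Å for C7-O4 and 2.41 Å for C7-N8 and 1.47 Å for C2-O4 at the transition state. A word on definitions is needed here: by bond order is meant the Wiberg bond order in the IAO basis, by charge the IAO charge, at B3LYP-D3(BJ)/def2-SVP on the data set's geometries. On that footing the calculation gives C7-O4 with a bond order of 0.23 at the transition state, C7-N8 with a bond order of 0.26 and C2-O4 with a bond order of 0.80. For the bond that remains between the ring atoms it gives N8-C2 with a bond order of 1.44. Expressed as shares of each bond's change, C7-N8 stands at 73% of its change in bond order, while C7-O4 stands at 23% of its change in bond order and C2-O4 stands at 22% of its change in bond order. Between the two bonds to oxygen, C7-O4 and C2-O4 are about equally far along at the transition state. For the three as a group, the three forming and breaking bonds have made 39% of their change in bond order on average at the transition state. The charges the calculation gives on the ring atoms are 0.13 e on C7, -0.64 e on N8 and -0.36 e on O4.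

The question of height comes next, and it needs a convention: barriers are counted from the reactant as the data set optimised it on its own; unless something else is named they are given in electronic energy, in the gas phase, at B3LYP-D3/TZVP. The saddle point and the energies, at B3LYP-D3/TZVP, come from the RGD1 data set, which assigned the saddle point to this reaction with a trained classifier and reports no path followed from it at a DFT level; ours, on the data set's geometries, are the bond orders and charges, at B3LYP-D3(BJ)/def2-SVP. For the forward direction the calculation gives a barrier in electronic energy at B3LYP-D3/TZVP in the gas phase (above the reactant as the data set optimised it on its own) that comes to 84.8 kcal/mol. Between the two sides it gives a reaction energy of 26.3 kcal/mol in electronic energy at B3LYP-D3/TZVP in the gas phase (between the molecules of the two sides, each as the data set optimised it on its own). For the back reaction it gives a reverse barrier in electronic energy at B3LYP-D3/TZVP in the gas phase (above the separate products, each as the data set optimised it on its own) that comes to 58.5 kcal/mol.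

The verdicts can then be taken item by item. On the barrier: the blind forecast of 40.0 kcal/mol for the barrier in electronic energy at B3LYP-D3/TZVP in the gas phase (above the reactant as the data set optimised it on its own) lies 44.8 kcal/mol under the calculated value. On the forming bond: the blind forecast of 2.05 Å for C7-O4 at the transition state is 0.16 Å shorter than the calculated value. On the bond from the methoxy oxygen to C2: the forecast of 1.95 Å for C2-O4 is 0.48 Å longer than the calculated value. On the position of the saddle point: the blind forecast that the transition state would be central does not hold: this is an early transition state.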